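`N#CC[CH2:7][C:4](=O)[CH:8]=[N+:3]=[N-:5]`

A: Seeing the structures, the forecaster judged that the departure of dinitrogen from the diazo carbon C8 would be the costliest part of the step.

B: Let us keep the drawing in front of us: `N#CC[CH2:7][C:4](=O)[CH:8]=[N+:3]=[N-:5]>>N#CC[CH2:7][CH:8]=[C:4]=O.[N:3]#[N:5]`. C8 carries the diazo group, C4 is the carbonyl carbon, and C7 is bonded to C4 in the reactant. In the products C7 is bonded to C8, C4 is double-bonded to C8 and to oxygen, and the two nitrogens leave as a separate molecule, with N3-N5 going from a double to a triple bond.

A: As drawn, from left to right, this step is a Wolff rearrangement.

B: Which bonds must change as drawn?

A: C7-C8 forms, C7-C4 breaks and C8-N3 breaks.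

B: What else went into the estimate of the climb?

A: The forecaster reasoned that conjugation between the carbonyl and the diazo unit should stabilise the reactant. It expected the entropy gained as dinitrogen separates to help somewhat.

B: Does the cyano group at the end of the chain on C7 play a part?

A: The forecaster argued that the cyano group should be too remote to take part directly. It thought that its electron-withdrawing pull should slightly weaken the donation from C7 toward C8 and raise the barrier a little. From these items the forecaster inferred a free-energy barrier.

B: And the shape of the saddle point?

A: The forecaster expected the loss of dinitrogen to run ahead of the carbon migration. It pictured C8-N3 as long at the transition state, with the nitrogen molecule still loosely attached. It expected C7-C4 to be stretched moderately, with C7 just starting to lean toward C8. The forecaster concluded that the transition state should be central overall because the nitrogen would be largely gone while the migration would be only beginning.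

B: Then the calculation. On what footing do its energies stand?

A: The level is ωB97M-V/def2-TZVP//B3LYP-D3(BJ)/def2-SVP in the gas phase and the energies are given in free energy (harmonic, 1 atm), unless something else is named; a barrier is counted from the minimum at the reactant end of the path.

B: Does a continuum medium move the barrier?

A: Going from the gas phase to the SMD (solvation model based on density) continuum model of acetonitrile at B3LYP-D3(BJ)/def2-SVP, in electronic energy, moves the barrier, counted from the reactant at its lowest located minimum, by 0.7 kcal/mol, which counts as about the same. Going from the gas phase to the SMD (solvation model based on density) continuum model of toluene at B3LYP-D3(BJ)/def2-SVP, in electronic energy, raises the barrier, counted from the reactant at its lowest located minimum, by 1.2 kcal/mol.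

B: How high is the climb across the methods, then?

A: With the saddle point and the minima on both sides kept as optimised at B3LYP-D3(BJ)/def2-SVP, the barrier in free energy (harmonic, 1 atm) above the minimum at the reactant end of the path in the gas phase comes to 39.3 kcal/mol at B3LYP-D3(BJ)/def2-SVP, 36.3 kcal/mol at B3LYP/6-31G(d), 33.4 kcal/mol at B3LYP-D3(BJ)/def2-TZVP, 40.1 kcal/mol at ωB97X-D/def2-SVP and 28.9 kcal/mol at ωB97M-V/def2-TZVP. The blind forecast of 27.0 kcal/mol for the barrier in free energy (harmonic, 1 atm) above the minimum at the reactant end of the path at ωB97M-V/def2-TZVP//B3LYP-D3(BJ)/def2-SVP in the gas phase came out 1.9 kcal/mol too low, which counts as a hit.

B: And the step from end to end?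

A: Over the step the calculation has a reaction energy of -40.6 kcal/mol in free energy (harmonic, 1 atm) between the minima at the two ends of the path at ωB97M-V/def2-TZVP//B3LYP-D3(BJ)/def2-SVP in the gas phase.

B: Is there any stop along the way?

A: The path runs in one stage.

B: On to the lengths. Start with the bond that C7 leaves.

A: The migrating carbon starts from a C7-C4 distance of 1.53 Å at the reactant end of the path and reaches a C7-C4 distance of 1.61 Å at the transition state. The forecast of 1.68 Å for C7-C4 came out 0.07 Å too long, which counts as a hit.

B: Now the bond to the diazo nitrogen.

A: Here the optimised structures have a C8-N3 distance of 1.31 Å at the reactant end of the path and a C8-N3 distance of 2.24 Å at the transition state. The forecast of 1.95 Å for C8-N3 came out 0.29 Å too short.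

B: What about the bond that C7 makes to the diazo carbon?

A: That new bond comes with a C7-C8 distance of 2.21 Å and a C7-C8 distance of 1.51 Å at the product end of the path.

B: Can we put bond orders beside those lengths?

A: Charges are IAO charges and bond orders are Wiberg bond orders in the IAO basis, at B3LYP-D3(BJ)/def2-SVP. The saddle point carries a C7-C4 bond order of 0.78 at the transition state and a C8-N3 bond order of 0.19, next to a C7-C8 bond order of 0.19. Beside them stand a C4-C8 bond order of 1.38 and an N3-N5 bond order of 2.97.

B: And the charges on the atoms involved?

A: At the nitrogen attached to the diazo carbon the calculation has N3 with a charge of 0.26 e at the reactant end of the path and N3 with a charge of 0.04 e at the transition state. At the migrating carbon there is C7 with a charge of -0.27 e at the reactant end of the path and C7 with a charge of -0.25 e at the transition state.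

B: How far has each bond come, then?

A: C8-N3 has covered 86% of the way to its product bond order. C7-C4 has covered 19% of the way to its product bond order, and C7-C8 has covered 19% of the way to its product bond order. On average the three forming and breaking bonds stand at 41% of their change in bond order. The blind forecast that the transition state would be central holds: the saddle point is central.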